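`COC(=O)C[N+:7](=[CH2:4])[O-:3].Fc1cc(F)cc([C:5]#[N:6])c1`

How much does the group on C5 change the climb in `COC(=O)C[N+:7](=[CH2:4])[O-:3].Fc1cc(F)cc([C:5]#[N:6])c1>>COC(=O)C[N:7]1[CH2:4][N:6]=[C:5](c2cc(F)cc(F)c2)[O:3]1`? That scheme is one of four, and anyone who makes rings like this one for a living wants to know whether the choice of nitrile is worth worrying over before ordering anything.

Start with what stays put. The nitrone `[CH2:4]=[N+:7]([O-:3])CC(=O)OC` is the same in every member: a methylene end, C4, double-bonded to the positively charged nitrogen N7, which also carries the oxygen O3 and a side chain ending in a methyl ester. The partner is always a nitrile, with C5 triple-bonded to N6. Two bonds form, C4-N6 and O3-C5. C4-N7 drops to a single bond. N6-C5, a triple bond in the nitrile, is a double bond in the product. The product ring holds O3, N7, C4, N6 and C5, a ring of five atoms. At the transition state of every member, the reacting atoms also form a ring of five atoms.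

What differs sits on C5 and nowhere else, one bond from a reacting atom. Four nitriles come in: `[N:6]#[C:5]c1cc(F)cc(F)c1` carries 3,5-difluorophenyl, `CCC[C:5]#[N:6]` propyl, `[N:6]#[C:5]c1cccc(Cl)c1` 3-chlorophenyl and `[N:6]#[C:5]C1OCCO1` 1,3-dioxolan-2-yl. Sorted by what is drawn, the two phenyl members belong together: each joins a benzene ring to C5, with halogen on ring positions that do not neighbour the point of attachment. The propyl member puts a plain chain of three carbons there. The 1,3-dioxolan-2-yl member joins C5 to a carbon that carries two oxygens, both part of a ring of five atoms. Does a benzene ring on C5 give a different climb from a chain? Do the two oxygens one carbon away from C5 change it?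

A word on the energies: what follows is electronic energy at ωB97M-V/def2-TZVP on geometries from B3LYP-D3(BJ)/def2-SVP in the gas phase, with each barrier counted from the separated molecules, wherever nothing else is named. Side by side, the barrier in electronic energy above the separated molecules at ωB97M-V/def2-TZVP//B3LYP-D3(BJ)/def2-SVP in the gas phase for the 3,5-difluorophenyl member, 8.9 kcal/mol, is lower than that for the propyl member, 10.3 kcal/mol. The remaining pair brings in the two oxygens: the barrier in electronic energy above the separated molecules at ωB97M-V/def2-TZVP//B3LYP-D3(BJ)/def2-SVP in the gas phase for the 1,3-dioxolan-2-yl member, 7.7 kcal/mol, is lower than that for the 3-chlorophenyl member, 9.4 kcal/mol. The four barriers cover a range of 2.6 kcal/mol between the lowest and the highest value of the barrier in electronic energy above the separated molecules at ωB97M-V/def2-TZVP//B3LYP-D3(BJ)/def2-SVP in the gas phase in the series.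

Does the reaction energy shift from member to member along with the barrier? In rising order of the reaction energy in electronic energy between the separate, relaxed molecules of the two sides at ωB97M-V/def2-TZVP//B3LYP-D3(BJ)/def2-SVP in the gas phase: the 3,5-difluorophenyl member, -33.9 kcal/mol, and the 1,3-dioxolan-2-yl member, -33.5 kcal/mol, and the 3-chlorophenyl member, -33.3 kcal/mol, about the same; the propyl member, -30.7 kcal/mol.

Now to the transition state. For the terms used next, by bond order is meant the Wiberg bond order in the IAO basis, by charge the IAO charge, at B3LYP-D3(BJ)/def2-SVP. Where on the path does the saddle point stand? The transition state is early in all four members. And how evenly do C4-N6 and O3-C5 share the work there? O3-C5 and C4-N6 are about equally far along at the transition state of the 3,5-difluorophenyl member, and at the transition state of the propyl member, C4-N6 and O3-C5 are about equally far along. Turning to the chlorinated ring, at the transition state of the 3-chlorophenyl member, C4-N6 and O3-C5 are about equally far along. The 1,3-dioxolan-2-yl member gets its own two figures: C4-N6 has covered 35% of the way to its product bond order at the transition state of the 1,3-dioxolan-2-yl member, and O3-C5 has covered 40% of the way to its product bond order.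

The final quantity is the charge on C5, the atom that carries the varied group. Does it hold the same charge from member to member? For the first two nitriles named above, the calculation places 0.18 e on C5 at the transition state of the 3,5-difluorophenyl member and 0.20 e on C5 at the transition state of the propyl member. For the other two, the figures are 0.18 e on C5 at the transition state of the 3-chlorophenyl member and 0.15 e on C5 at the transition state of the 1,3-dioxolan-2-yl member.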